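On seeing the structures, the forecaster thought of a 1,3-dipolar cycloaddition in which a nitrile oxide adds across a vinyl group in a single event. The drawn reaction is `Cl[C:9]#[N+:8][O-:1].CC(C)(C)C(=O)[CH:4]=[CH2:7]>>CC(C)(C)C(=O)[C@H:4]1[C:9](Cl)=[N:8][O:1][CH2:7]1`. In the dipole, the chlorine atom stands on C9, which is joined to N8, and N8 bears O1 with its formal negative charge. In the enone, C4 carries the pivaloyl group and C7 is the methylene end. C9-C4 forms and O1-C7 forms, so the product contains a five-membered ring made of O1, N8, C9, C4 and C7. Partner A is `[O-:1][N+:8]#[C:9]Cl`, which bears O1, N8 and C9, and partner B is `[CH2:7]=[CH:4]C(=O)C(C)(C)C`, which bears C4 and C7.

The forecaster reasoned that the acyl group next to the new carbon-carbon bond would make this orientation the less accessible one. It reasoned further that the chlorine substituent and the acyl group would work against each other in a donor-acceptor sense, so the barrier should sit somewhat above the lowest values of this reaction class. For the geometry, the forecaster assumed that nitrile oxides would close the carbon-carbon bond ahead of the carbon-oxygen bond. The forecaster argued that the nitrile carbon would be the most electrophilic site of the dipole, and that the oxygen end would be the softer and more distant one. The carbon-carbon contact was therefore expected to be the shorter of the two, and the carbon-oxygen contact was expected to be clearly longer. Both contacts were expected to remain a long way from their final values, and the forecaster concluded that the saddle point would look more like the separated reactants than like the ring.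

The optimised saddle point, with the enone s-cis and the reacting atoms in a ring of five, has a single imaginary frequency of 350i cm-1. The carbon-carbon contact is the longer of the two, with C9-C4 measuring 2.35 Å at the transition state. The forecast of 2.20 Å for C9-C4 came out 0.15 Å too short, which counts as a hit. In the finished ring the optimised structure has C9-C4 measuring 1.51 Å at the product end of the path. The contact at the oxygen end appears as O1-C7 measuring 2.25 Å at the transition state. On this distance, the forecast of 2.45 Å for O1-C7 came out 0.20 Å too long. The guess that the carbon-carbon contact would be the shorter of the two did not hold. The ring itself has O1-C7 measuring 1.45 Å at the product end of the path.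

How far have the bonds changed at this point? A convention is needed here: the bond orders are of Wiberg's kind, in the IAO basis and the charges are IAO charges, at B3LYP-D3(BJ)/def2-SVP. The analysis assigns a C9-C4 bond order of 0.23 at the transition state and an O1-C7 bond order of 0.23. Within the two partners it finds a C9-N8 bond order of 2.08, a C4-C7 bond order of 1.64 and an O1-N8 bond order of 1.42. Expressed as progress, on average the two forming bonds stand at 24% of their change in bond order. As to where the saddle point lies on the path, the blind forecast that the transition state would be early holds: the transition state is early.

The motion along the imaginary mode can be divided between the two contacts: of the stretching of the two forming bonds in the imaginary mode, C9-C4 makes up 59%. Followed from the saddle point in both directions, along the path C9-C4 and O1-C7 change together. The exchange of charge between the molecules is given by a net charge of -0.01 e on partner A at the transition state and a net charge of 0.01 e on partner B at the transition state.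

The remaining question is the height of the barrier, and the energies need their convention: unless something else is named, an energy here is an electronic energy at M06-2X/def2-TZVP on geometries from B3LYP-D3(BJ)/def2-SVP in the gas phase, and a barrier is counted from the separated molecules. A split of the barrier into the cost of deforming each molecule and the return from their contact is available at the level of the geometry: the 13.1 kcal/mol of electronic energy to distort partner A, the 4.0 kcal/mol of electronic energy to distort partner B and the electronic interaction energy of -13.9 kcal/mol between them add up to the barrier of 3.2 kcal/mol in electronic energy above the separated molecules at B3LYP-D3(BJ)/def2-SVP in the gas phase. Between the two deformations, the electronic distortion energy of partner B at B3LYP-D3(BJ)/def2-SVP in the gas phase, 4.0 kcal/mol, is smaller than that of partner A, 13.1 kcal/mol. The surroundings of the molecules were varied as well: going from the gas phase to a conductor-like polarizable continuum model of acetonitrile at B3LYP-D3(BJ)/def2-SVP, in electronic energy, raises the barrier, counted from the separated molecules, by 1.6 kcal/mol. The product side is described by a reaction energy in electronic energy between the separate, relaxed molecules of the two sides at M06-2X/def2-TZVP//B3LYP-D3(BJ)/def2-SVP in the gas phase that comes to -54.0 kcal/mol. Single points with other functionals on the same geometries yield a barrier in electronic energy above the separated molecules at ωB97M-V/def2-TZVP//B3LYP-D3(BJ)/def2-SVP in the gas phase that comes to 8.2 kcal/mol. A further functional yields a barrier in electronic energy above the separated molecules at ωB97X-D/def2-TZVP//B3LYP-D3(BJ)/def2-SVP in the gas phase that comes to 10.3 kcal/mol. The reference value of this account is a barrier in electronic energy above the separated molecules at M06-2X/def2-TZVP//B3LYP-D3(BJ)/def2-SVP in the gas phase that comes to 11.6 kcal/mol. The blind forecast of 14.5 kcal/mol for the barrier in electronic energy above the separated molecules at M06-2X/def2-TZVP//B3LYP-D3(BJ)/def2-SVP in the gas phase came out 2.9 kcal/mol too high.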